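How high is the barrier of this step, and what does its transition state look like?

Let us take that slowly, and begin with what the forecaster could see. It could see the drawn structures and which bonds change, and it could see no number from the calculation. The step as drawn is `C[C:5](C)=[N+:7]=[N-:3].C[C:4](C1OCCO1)=[CH2:6]>>C[C:5]1(C)[N:7]=[N:3][CH2:6][C@@:4]1(C)C1OCCO1`. The step drawn here, read from left to right, is a 1,3-dipolar cycloaddition of a diazo compound to an alkene. Partner A is `C[C:5](C)=[N+:7]=[N-:3]`, which bears N3, C5 and N7, and partner B is `[CH2:6]=[C:4](C)C1OCCO1`, which bears C4 and C6.

Now read the structures. In partner A, C5 carries two methyl groups and is joined by a double bond to N7, and N3 is the end nitrogen. In partner B, C4 carries a methyl group and the dioxolane ring, and C6 is the methylene end of the double bond to C4. Two bonds form, C5-C4 and N3-C6, so a ring of five atoms closes, made of C5, N7, N3, C6 and C4. C5-N7 and C4-C6 each drop to a single bond.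

The forecaster reasoned that the alkene was only weakly activated, since the dioxolane oxygens were not conjugated with the double bond. It thought the electronic match of the partners would be modest. The forecaster expected C5-C4 to stay long at the transition state, since C5 brought two methyl groups and C4 brought a methyl group and the dioxolane ring. It expected N3-C6 to be shorter, since that contact joined a small terminal nitrogen to an open methylene. The forecaster reasoned that two sigma bonds would replace pi bonds and a ring would close, so the step should be strongly exergonic. It concluded that the transition state should be early. It also argued that entropy loss and the joining at the substituted carbon would push up the free energy barrier from the complex.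

Now to the calculation, beginning with the contact at C4. The optimised transition state has C5-C4 measuring 2.36 Å at the transition state. The forecast of 2.40 Å for C5-C4 was 0.04 Å too long, which counts as a hit. Next comes the contact at the methylene end, with N3-C6 measuring 2.18 Å. The forecast of 2.12 Å for N3-C6 was 0.06 Å too short, which counts as a hit. For scale, the ring of the product has C5-C4 measuring 1.57 Å at the product end of the path and N3-C6 measuring 1.48 Å.

How far have the bonds come at the saddle point? By bond order is meant the Wiberg bond order in the IAO basis, by charge the IAO charge, at B3LYP-D3(BJ)/def2-SVP. The calculation has a bond order of 0.31 for C5-C4 at the transition state and a bond order of 0.35 for N3-C6. In terms of progress, C5-C4 stands at 33% of its change in bond order, and N3-C6 stands at 35% of its change in bond order. On average the two forming bonds stand at 34% of their change in bond order. The blind forecast that the transition state would be early holds: this is an early transition state.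

You also asked about the look of this structure. It has a synchronicity of 0.98 at the transition state, and N3-C6 and C5-C4 are about equally far along at the transition state. Along the path the bonds change in one stage. The bonds already present in the partners have a bond order of 1.25 for C5-N7 at the transition state, a bond order of 1.53 for C4-C6 and a bond order of 2.25 for N7-N3. On charge, partner A has given up 0.09 e of charge at the transition state, and partner B has taken up 0.09 e of charge at the transition state.

That leaves the energies. Energies are given in free energy (harmonic, 1 M) at ωB97M-V/def2-TZVP//B3LYP-D3(BJ)/def2-SVP in the gas phase and a barrier is counted from the complex of the two partners, unless something else is named. The step as a whole comes with a reaction energy of -27.7 kcal/mol in free energy (harmonic, 1 M) between the minima at the two ends of the path at ωB97M-V/def2-TZVP//B3LYP-D3(BJ)/def2-SVP in the gas phase. For the climb you asked about, the calculation has a barrier that comes to 23.5 kcal/mol in free energy (harmonic, 1 M) above the complex of the two partners at ωB97M-V/def2-TZVP//B3LYP-D3(BJ)/def2-SVP in the gas phase. The blind forecast of 24.0 kcal/mol for the barrier in free energy (harmonic, 1 M) above the complex of the two partners at ωB97M-V/def2-TZVP//B3LYP-D3(BJ)/def2-SVP in the gas phase was 0.5 kcal/mol too high, which counts as a hit.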